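Question: for the loss of carbon dioxide from the bridged lactone `CC1(C)[C@@H:6]2[CH:3]=[CH:1][C@@H:2]([C:5](=O)[O:7]2)[C@@H]1C#N`, which numbers can all be quoted as the barrier of the one saddle point?

Answer. Two bonds have to go: C2-C5 breaks and C6-O7 breaks. With them the bridge made of C5 and O7 leaves the six-membered carbon ring as `O=[C:5]=[O:7]`. In the drawn structures C2-C1 rises to a double bond, and C3-C6 rises to a double bond. C1-C3 drops to a single bond. O7-C5 rises to a double bond. What remains is `CC1(C)C=CC=C[C@@H]1C#N`, which still carries the two methyl groups and the cyano group on its two saturated ring carbons. There is one reactant molecule and there are two product molecules. How high is the saddle point, and how does the number depend on the kind of energy and on the point from which it is counted?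

A convention comes before any energy: unless something else is named, an energy here is an electronic energy at ωB97M-V/def2-TZVP on geometries from B3LYP-D3(BJ)/def2-SVP in the gas phase, and a barrier is counted from the reactant at its lowest located minimum. In that convention the calculation gives a barrier of 40.5 kcal/mol in electronic energy above the reactant at its lowest located minimum at ωB97M-V/def2-TZVP//B3LYP-D3(BJ)/def2-SVP in the gas phase.

Now the kinds of energy. Zero-point energy is the vibrational energy that a molecule keeps even in its lowest vibrational state. According to the calculation, going from electronic energy to electronic energy with zero-point energy lowers the barrier by 2.6 kcal/mol. The calculation then arrives at a barrier of 38.0 kcal/mol in electronic energy with zero-point energy above the reactant at its lowest located minimum at ωB97M-V/def2-TZVP//B3LYP-D3(BJ)/def2-SVP in the gas phase. For the enthalpy it finds that going from electronic energy to enthalpy lowers the barrier by 2.2 kcal/mol. For the free energy the calculated result is a barrier of 37.4 kcal/mol in free energy (harmonic, 1 atm) above the reactant at its lowest located minimum at ωB97M-V/def2-TZVP//B3LYP-D3(BJ)/def2-SVP in the gas phase. What does the treatment of the low modes do to this value? The calculation gives a barrier of 37.6 kcal/mol in free energy (low modes after Grimme, 1 atm) above the reactant at its lowest located minimum at ωB97M-V/def2-TZVP//B3LYP-D3(BJ)/def2-SVP in the gas phase.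

From where is the climb counted? Here a second starting point comes in. The calculation gives a barrier of 40.5 kcal/mol in electronic energy above the minimum at the reactant end of the path at ωB97M-V/def2-TZVP//B3LYP-D3(BJ)/def2-SVP in the gas phase.

The standard state remains. What does the change of standard state leave of the free energy of activation? The calculation gives a barrier of 37.6 kcal/mol in free energy (low modes after Grimme, 1 M) above the reactant at its lowest located minimum at ωB97M-V/def2-TZVP//B3LYP-D3(BJ)/def2-SVP in the gas phase.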